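I start with what is drawn: `[O:9]=[CH2:4].C=C[N:2]([OH:5])[CH3:7]>>C=C[N:2]=[O:5].[OH:9][CH2:4][CH3:7]`. One molecule has O9 double-bonded to C4, and C4 carries two hydrogens and no other group. The other molecule has N2 at its centre. N2 carries three groups: a vinyl group, the methyl carbon C7 and the oxygen O5. O5 carries H5. So C7 and O5 are both neighbours of N2. On the right side, N2 keeps the vinyl group and is double-bonded to O5. C7 now stands on C4, the former H5 now stands on O9, and the second product is an alcohol with a two-carbon chain.

I write down the changes. Two bonds form and two break. C4-C7 forms and O9-H5 forms. C7-N2 breaks and H5-O5 breaks. N2-O5 rises to a double bond, and C4-O9 drops to a single bond. The methyl group has to travel from N2 to C4, and H5 has to travel from O5 to O9. The reacting atoms are C4, C7, N2, O5, H5 and O9, and in the calculation they form a ring of six atoms at the transition state.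

Now I fix the terms for what comes next. The level is B3LYP-D3(BJ)/def2-SVP in the gas phase and the energies are given in electronic energy, unless something else is named; a barrier is counted from the complex of the two partners. The bond orders are of Wiberg's kind, in the IAO basis. The path runs in one stage.

I follow the path from the reactant end. The bonds to look at are C7-N2 and H5-O5. 23% into the stretch of the path in which the bonds change, the electronic energy at B3LYP-D3(BJ)/def2-SVP in the gas phase stands at 60.6 kcal/mol above the complex of the two partners; C4-C7 is 2.42 Å long (bond order 0.10), O9-H5 is 1.58 Å long (0.13), C7-N2 is 1.99 Å long (0.74), H5-O5 is 0.99 Å long (0.74).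

Where does the transition state lie? The transition state lies at 52% of the stretch of the path in which the bonds change. How high does it stand? The calculation gives a barrier of 76.1 kcal/mol in electronic energy above the complex of the two partners at B3LYP-D3(BJ)/def2-SVP in the gas phase. Beside it stands a barrier of 85.2 kcal/mol in electronic energy above the complex of the two partners at ωB97M-V/def2-TZVP//B3LYP-D3(BJ)/def2-SVP in the gas phase. How far have the bond changes come at that point? Judged by how far the bond changes have come at the transition state, 42% on average (under 40% early, over 60% late), the transition state is central; the per cent of the stretch says where it lies on the way, which is another measure.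

I have the saddle point fixed. Now I move on to the new bonds. How long are C4-C7 and O9-H5 further on? 99% into the stretch of the path in which the bonds change, the electronic energy at B3LYP-D3(BJ)/def2-SVP in the gas phase stands at 29.4 kcal/mol above the complex of the two partners; C4-C7 is 1.62 Å long (bond order 0.99), O9-H5 is 0.97 Å long (0.76), C7-N2 is 2.53 Å long (0.03), H5-O5 is 1.59 Å long (0.12). At 99% of that stretch the path is not yet at its end: the energy there lies 24.8 kcal/mol above the minimum at the product end of the path. The calculation puts the step at a 4.6 kcal/mol reaction energy in electronic energy between the minima at the two ends of the path at B3LYP-D3(BJ)/def2-SVP in the gas phase.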